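Take nothing on trust, and start with what is drawn. In the nitrile imine, `COC(=O)[C:6]#[N+:5][N-:1]C`, C6 carries the ester group and is triple-bonded to N5. N5 holds the formal positive charge and stands between C6 and N1. N1 carries a methyl group and the formal negative charge. In the alkyne, `CCCC[C:9]#[CH:2]`, C2 is the terminal carbon with its hydrogen, and C9 carries the butyl chain.

The drawn step is `COC(=O)[C:6]#[N+:5][N-:1]C.CCCC[C:9]#[CH:2]>>CCCC[c:9]1[n:1](C)[n:5][c:6](C(=O)OC)[cH:2]1`. The labels tell which atoms meet: C2 goes to C6, and C9 goes to N1. C6-C2 and N1-C9 are the two new bonds. The product holds a five-membered ring of N1, N5, C6, C2 and C9, in which N5 links N1 to C6. The methyl group stays on N1, the ester group on C6 and the butyl chain on C9, and C2 keeps its hydrogen.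

The step drawn here, read from left to right, is a 1,3-dipolar cycloaddition of a nitrile imine to an alkyne.

The drawing ends there, and the calculation has to speak for the rest. The level is B3LYP-D3(BJ)/def2-SVP in the gas phase and the energies are given in electronic energy, unless something else is named; a barrier is counted from the complex of the two partners. By bond order is meant the Wiberg bond order in the IAO basis.

How far apart do C6 and C2, and N1 and C9, stand at the near side of the stretch? 2% into the stretch of the path in which the bonds change, the electronic energy at B3LYP-D3(BJ)/def2-SVP in the gas phase stands at 9.2 kcal/mol above the complex of the two partners; C6-C2 is 2.51 Å long (bond order 0.09), N1-C9 is 2.71 Å long (0.06).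

How high is the barrier between the two partners and the new ring? The calculation finds a barrier in electronic energy above the complex of the two partners at B3LYP-D3(BJ)/def2-SVP in the gas phase that comes to 10.9 kcal/mol. Beside it stands a barrier in electronic energy above the complex of the two partners at ωB97M-V/def2-TZVP//B3LYP-D3(BJ)/def2-SVP in the gas phase that comes to 13.7 kcal/mol.

Where on the path does the transition state lie? The transition state lies at 17% of the stretch of the path in which the bonds change. And how far have the bonds themselves come at that transition state? Judged by how far the bond changes have come at the transition state, 14% on average (under 40% early, over 60% late), the transition state is early; the per cent of the stretch says where it lies on the way, which is another measure.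

The path has a single stage. That statement leaves C6-C2 and N1-C9 to be examined one against the other.

Do these two bonds change together, or one after the other? Along the path N1-C9 lags behind C6-C2. How wide is the gap between them? C6-C2 is half changed at 38% of the stretch of the path in which the bonds change, and N1-C9 is half changed at 60% of that stretch.

What stands between C6 and C2, and between N1 and C9, on the far side of the barrier? 75% into the stretch of the path in which the bonds change, the electronic energy at B3LYP-D3(BJ)/def2-SVP in the gas phase stands at 44.5 kcal/mol below the complex of the two partners; C6-C2 is 1.49 Å long (bond order 1.12), N1-C9 is 1.91 Å long (0.81).

Finished there? At 75% of that stretch the path is not yet at its end: the energy there lies 60.8 kcal/mol above the minimum at the product end of the path. The step as drawn comes with a -105.3 kcal/mol reaction energy in electronic energy between the minima at the two ends of the path at B3LYP-D3(BJ)/def2-SVP in the gas phase.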